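`C[CH2:5][OH:3].C[C:7](CC1CCC1)=[O:6]>>C[CH:5]=[O:3].C[C@H:7](CC1CCC1)[OH:6]`

`C[CH2:5][OH:3].COC(=O)OC[C:7](C)=[O:6]>>C[CH:5]=[O:3].COC(=O)OC[C@H:7](C)[OH:6]`

The pair shown is made of two reactions of a single class: from left to right as drawn, an uncatalysed transfer of two hydrogens from an alcohol to a carbonyl group each time.

Both the cyclobutyl member and the methoxycarbonyloxy member have ethanol, `C[CH2:5][OH:3]`, on the left-hand side and acetaldehyde, `C[CH:5]=[O:3]`, on the right-hand side. Beside the ethanol, the left-hand side holds a ketone: `C[C:7](=[O:6])CC1CCC1` in the cyclobutyl member and `COC(=O)OC[C:7](C)=[O:6]` in the methoxycarbonyloxy member. Beside the acetaldehyde, the right-hand side holds the matching secondary alcohol: `C[C@@H:7]([OH:6])CC1CCC1` in the cyclobutyl member and `COC(=O)OC[C@H:7](C)[OH:6]` in the methoxycarbonyloxy member. In both reactions, H5-C5 breaks and O3-H3 breaks, while H5-C7 forms and H3-O6 forms. C5-O3 rises to a double bond, and C7-O6 drops to a single bond. The one group that is changed hangs on the methylene carbon bonded to C7. In the cyclobutyl member it is a ring of four carbons, joined through a ring carbon; in the methoxycarbonyloxy member it is the methoxycarbonyloxy group, joined through an oxygen. On each side of each reaction, that methylene carbon stands between the group and C7, and the group has no bond to an atom whose bonds change.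

Which member has the lower, that is the more negative, reaction energy is said only for differences above 1.0 kcal/mol; the four numbers rest on the structures optimised at B3LYP-D3(BJ)/def2-SVP; what is compared throughout is the electronic reaction energy in the gas phase; one definition serves both members: right-hand side less left-hand side, taken between the separate, relaxed molecules of the two sides.

At B3LYP-D3(BJ)/def2-SVP, 3.5 kcal/mol is computed as the reaction energy of the cyclobutyl member, -1.1 kcal/mol as that of the methoxycarbonyloxy member, so that the methoxycarbonyloxy member lies 4.6 kcal/mol lower.

At ωB97M-V/def2-TZVP the cyclobutyl member shows a reaction energy of 4.1 kcal/mol, the methoxycarbonyloxy member one of -0.1 kcal/mol: the methoxycarbonyloxy member is lower in reaction energy by 4.2 kcal/mol.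

Run the methoxycarbonyloxy member's reaction forwards and the cyclobutyl member's backwards, on paper: the energy of that exchange is the methoxycarbonyloxy member's reaction energy less the cyclobutyl member's.

On going from B3LYP-D3(BJ)/def2-SVP to ωB97M-V/def2-TZVP the reaction energy of the cyclobutyl member shifts by +0.6 kcal/mol, the one of the methoxycarbonyloxy member by +1.0 kcal/mol; the difference was -4.6 kcal/mol and becomes -4.2 kcal/mol: a change of 0.4 kcal/mol.

From 225 reactions of this class 249 pairs were formed and counted: the median sizes are 0.6 kcal/mol for the shift of a reaction energy and 0.5 kcal/mol for the change of a difference; in eight pairs out of ten the change stays at 1.2 kcal/mol or less; for the 157 pairs that can be ranked at B3LYP-D3(BJ)/def2-SVP, the ranking at ωB97M-V/def2-TZVP is the same in 139, reversed in none and too close to call in 18; this pair is part of that count.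

If the pair is a new one of this class, carry the difference at B3LYP-D3(BJ)/def2-SVP over unchanged; eight times out of ten the difference at ωB97M-V/def2-TZVP lies within 1.2 kcal/mol of that; the lower member stays the lower in 139 of 157 pairs that can be ranked; one reaction energy alone shifts by 0.6 kcal/mol in the median, more than the 0.5 kcal/mol of a difference but short of double; the 1.2 kcal/mol reflects how the differences scatter, not how accurate either level is.

Held against that rule, this pair's difference changes by 0.4 kcal/mol, within the rule's 1.2 kcal/mol; the ranking is the same both times: the methoxycarbonyloxy member lies lower at B3LYP-D3(BJ)/def2-SVP and at ωB97M-V/def2-TZVP.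

How often such an estimate holds was counted on some computed cases of the class; for further cases it may hold less often.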